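A paper can give one step two different barriers: how far apart do they lie here, and what margin do I keep on a further step of this class?

Begin with the groups at the reacting atoms, as drawn: `[CH2:7]=[CH:9][CH:8]=[O:1].CCO[CH:4]=[CH2:5]>>CCO[C@H:4]1[CH2:7][CH:9]=[CH:8][O:1][CH2:5]1`. As drawn, from left to right, this step is a hetero-Diels-Alder reaction of a heterodiene with an alkene. The heterodiene is a chain of four heavy atoms. C7 is its methylene end, bearing two hydrogens and a double bond to C9. O1 is its other end, the carbonyl oxygen on C8, and C8 and C9 each bear one hydrogen. In the alkene, C4 bears the ethoxy group and one hydrogen, and C5 is a methylene end. Two bonds form: C7-C4 and O1-C5. C7-C9 drops to a single bond, C8-O1 drops to a single bond, C4-C5 drops to a single bond, and C9-C8 rises to a double bond. The product has a new six-membered ring: O1 now bears C8 and C5, and C4 bears the ethoxy group, one hydrogen, C7 and C5.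

One level throughout, B3LYP-D3(BJ)/def2-SVP, geometries and harmonic frequencies included; 298.15 K, ideal gases at 1 atm each; in this class two molecules meet at the saddle point; each barrier is taken from the separated molecules. A Gibbs free energy of activation adds to the electronic barrier the changes in zero-point energy, thermal enthalpy and, times minus the temperature, entropy. In electronic energy the barrier is 25.0 kcal/mol, in free energy 39.6 kcal/mol: this step's correction comes to +14.6 kcal/mol. Taken alone the entropy term amounts to +13.8 kcal/mol; joining two freely moving molecules into one unit at the saddle point trades translation and rotation for vibration. 153 of this class's steps give a median correction of +14.6 kcal/mol; their middle four fifths span +13.8 kcal/mol to +15.5 kcal/mol; the step told here lies inside that range. For a further step of the class: its electronic barrier plus 14.6 kcal/mol, margin 0.9 kcal/mol: enough in at least four of five counted steps. On this step the rule predicts 39.6 kcal/mol, the calculation finds 39.6 kcal/mol, 0.0 kcal/mol away, inside the margin.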